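Start with what stays the same in both reactions. Here is one of them, with the reacting atoms numbered: `COc1cccc(-c2cc3[c:9]([C:3](=[O:4])[O-:5])[n:10][o:1][c:8]3cc2F)c1>>COc1cccc(-c2cc([C:9]#[N:10])[c:8]([O-:1])cc2F)c1.[C:3](=[O:4])=[O:5]`. And here is the other: `Fc1cc2[c:9]([C:3](=[O:4])[O-:5])[n:10][o:1][c:8]2cc1F>>[O:4]=[C:3]=[O:5].Fc1cc([C:9]#[N:10])[c:8]([O-:1])cc1F`. In each, a carboxylate carbon, C3, hangs on C9 of a ring that holds the N10-O1 bond and is fused to a benzene ring. Two bonds break, C3-C9 and N10-O1. C3 leaves with its two oxygens as carbon dioxide, C9 and N10 end up as a cyano group, and O1 stays on C8 and carries the negative charge. You will also find one fluorine on the benzene ring in both reactions, and it stays there throughout.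

So what is changed? One group on that benzene ring: a 3-methoxyphenyl group in one member, a fluorine in the other. Where does it sit? Walk around the ring from C8 and you find its carbon para to C8 and meta to the ring carbon that bears C9. It stands on no atom that loses a bond, and next to none; it is further off.

That leaves two open questions for you. Does this swap touch the barrier, and in which direction? And does it touch the way the two breaking bonds share the work at the transition state?

For the barrier you need energies, and unless something else is named, an energy here is an electronic energy at ωB97M-V/def2-TZVP on geometries from B3LYP-D3(BJ)/ma-def2-SVP (with p functions on hydrogen) in a conductor-like polarizable continuum model of acetonitrile and a barrier is counted from the reactant at its lowest located minimum; the geometries were optimised in that medium too. Set the two structures side by side, and going from the 3-methoxyphenyl member to the fluoro member raises the barrier in electronic energy above the reactant at its lowest located minimum at ωB97M-V/def2-TZVP//B3LYP-D3(BJ)/ma-def2-SVP (with p functions on hydrogen) in a conductor-like polarizable continuum model of acetonitrile by 1.2 kcal/mol, from 26.6 kcal/mol to 27.8 kcal/mol.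

Now look at each transition state, bond by bond. The bond orders are of Wiberg's kind, in the IAO basis, at B3LYP-D3(BJ)/ma-def2-SVP (with p functions on hydrogen). The changed carbon stands para to C8, and C8 carries O1. The bond to ask about next is N10-O1, with C3-C9 beside it. Which of the two has come further in each member? In the calculation, at the transition state of the 3-methoxyphenyl member, C3-C9 is less advanced than N10-O1. Turn to the other member: at the transition state of the fluoro member, C3-C9 is less advanced than N10-O1.

What about the lengths of those two bonds, their progress and how evenly they change? Here, the two members are about the same in the C3-C9 distance, the N10-O1 distance, the mean share of their change in bond order that the two breaking bonds have made and the synchronicity, all at the transition state. And where do the saddle points stand on the path? The transition state is central in both members.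

Where does the step end? Take carbon dioxide and the anion apart from each other, for each member: the reaction energy in electronic energy between the separate, relaxed molecules of the two sides at ωB97M-V/def2-TZVP//B3LYP-D3(BJ)/ma-def2-SVP (with p functions on hydrogen) in a conductor-like polarizable continuum model of acetonitrile for the fluoro member, -24.0 kcal/mol, is higher than that for the 3-methoxyphenyl member, -25.6 kcal/mol.

Is the gap between the barriers tied to the method? Set the barrier from earlier beside the one from the method that produced the geometries: the barrier in electronic energy above the reactant at its lowest located minimum at B3LYP-D3(BJ)/ma-def2-SVP (with p functions on hydrogen) in a conductor-like polarizable continuum model of acetonitrile for the 3-methoxyphenyl member, 18.9 kcal/mol, is lower than that for the fluoro member, 20.0 kcal/mol.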